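Bonds are where I start. Here is the step as drawn: `CO[C+]([CH:8]=[CH2:3])/[CH:4]=[CH:7]/C(F)(F)F>>COC1=[CH:4][C@H:7](C(F)(F)F)[CH2:3][CH+:8]1`. C3-C7 is the new bond, and it joins the two ends of the five-carbon chain. No bond breaks. C3-C8 drops to a single bond. C4-C7 drops to a single bond. On the left, the carbon that bears the methoxy group holds the formal positive charge. On the right, that carbon has a double bond to C4, and the formal charge is drawn on C8. The product holds a five-membered ring.

As drawn, from left to right, this step is a 4 pi electrocyclic ring closure of a pentadienyl cation.

Now the groups on the reacting atoms. C3 is a methylene end with two hydrogens. C7 has one hydrogen and the trifluoromethyl group, and it becomes a stereocentre in the product. I have three questions. How close do the two ends get at the saddle point? How far has each bond changed there? What charge do the two ends carry on the way?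

I take the distance now. The saddle point, with a single imaginary frequency of 414i cm-1, has a C3-C7 distance of 2.09 Å at the transition state. The path ends with a C3-C7 distance of 1.54 Å at the product end of the path.

A distance alone leaves the bonding open, and I want a measure of it. For what follows, the charges are IAO charges and the bond orders are of Wiberg's kind, in the IAO basis, at B3LYP-D3(BJ)/def2-SVP. The closing bond has a bond order of 0.44 for C3-C7 at the transition state, and C3-C7 stands at 43% of its change in bond order. And the two drawn double bonds? Here I find a bond order of 1.46 for C3-C8 and a bond order of 1.41 for C4-C7.

Where on the path does this structure lie? This is a central transition state. How many stages does the bond change take? Along the path the bonds change in one stage.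

The two ends carry different groups, and I check their charges. For the methylene end, I set -0.14 e on C3 at the reactant end of the path beside -0.18 e on C3 at the transition state. For the other end, I set -0.08 e on C7 at the reactant end of the path beside -0.09 e on C7 at the transition state.

Only now do I ask for the height of the climb. Energies are given in enthalpy at ωB97M-V/def2-TZVP//B3LYP-D3(BJ)/def2-SVP in the gas phase, unless something else is named, and a barrier is counted from the reactant at its lowest located minimum. The calculation gives an 18.9 kcal/mol barrier in enthalpy above the reactant at its lowest located minimum at ωB97M-V/def2-TZVP//B3LYP-D3(BJ)/def2-SVP in the gas phase.

Does a continuum medium change that climb? Going from the gas phase to the SMD (solvation model based on density) continuum model of acetonitrile at B3LYP-D3(BJ)/def2-SVP, in electronic energy, lowers the barrier, counted from the reactant at its lowest located minimum, by 2.5 kcal/mol.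

One question remains: where does the step end? I close the ledger on the ring with a reaction energy of -3.9 kcal/mol in enthalpy between the separate, relaxed molecules of the two sides at ωB97M-V/def2-TZVP//B3LYP-D3(BJ)/def2-SVP in the gas phase.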